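Start from the drawing, with the groups on and next to the reacting atoms: `CC(=O)OC[C:6](=[C:3]=[O:9])[C:8](C)=[O:5].C[C:4]#[CH:10]>>CC(=O)OC[c:6]1[c:3](=[O:9])[cH:10][c:4](C)[o:5][c:8]1C`. The step drawn here, read from left to right, is a [4+2] cycloaddition of an alpha-oxoketene with an alkyne to a 4H-pyran-4-one. The ketene is `CC(=O)OC[C:6](=[C:3]=[O:9])[C:8](C)=[O:5]`. C3 is double-bonded to both C6 and O9, and C6 carries two groups: an acetyl group, with C8 as its carbonyl carbon and O5 as its carbonyl oxygen, and an acetoxymethyl group, attached through its methylene carbon. C8 also bears a methyl group. The alkyne is `[CH:10]#[C:4]C`, propyne: C4 carries a methyl group, C10 carries a hydrogen, and the two are joined by a triple bond. Two bonds form, O5-C4 and C3-C10. C4-C10 ends up as a double bond. C6-C3 drops to a single bond, O5-C8 drops to a single bond, and C8-C6 rises to a double bond. The product, `CC(=O)OC[c:6]1[c:8](C)[o:5][c:4](C)[cH:10][c:3]1=[O:9]`, has a six-membered ring with the atoms O5, C4, C10, C3, C6 and C8 in that order. O5 is the ring oxygen, and C3 is the ketone carbon, with O9 outside the ring. All barriers rest on electronic energies from B3LYP-D3(BJ)/def2-SVP; every structure stays as optimised in the gas phase; a solvent model changes the energy alone; barriers are heights above the separated molecules. For this step a barrier of 18.6 kcal/mol in the gas phase stands beside one of 19.6 kcal/mol in a conductor-like polarizable continuum model of toluene, and the shift is +1.0 kcal/mol. Among the steps counted for the class, 277 in all, the median shift of the barrier is +1.4 kcal/mol; eight of ten lie between +0.8 kcal/mol and +1.8 kcal/mol; this step, itself counted, lies within that span. Turning to a further step of this class, add 1.4 kcal/mol to the value in the gas phase, and the result estimates that step's barrier in the conductor-like model of toluene; that estimate has a margin of 0.6 kcal/mol, the farthest that the span runs from its median; no error of a continuum model is in that margin, only the spread of the shift. On the present step 18.6 kcal/mol plus 1.4 kcal/mol comes out at 20.0 kcal/mol, beside 19.6 kcal/mol computed in the conductor-like model of toluene; the gap, 0.4 kcal/mol, lies inside the margin; had nothing been added, 1.0 kcal/mol would lie between the two.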